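The step as drawn is `c1ncc(cc1-c1c[c:1]([cH:3]s1)-c1cccnc1)NC(c1cc(OC)ccc1)=O.[CH3:4]>>c1ccc(OC)cc1C(=O)Nc1cncc(c1)C1S[C@H:3]([C:1](C=1)c1cccnc1)[CH3:4]`. In the substrate, the reacting ring atom is C3, which carries one hydrogen and is bonded to the ring sulfur and to C1. Its neighbour C1 bears a pyridine ring. On the far side of the sulfur, the other ring carbon next to it carries a second pyridine ring, linked through an amide to a methoxy-substituted benzene ring. C4 is the carbon of the methyl radical.

Which bonds change between the two sides? In kind, the step is an addition of a small carbon radical to a ring carbon of a five-membered aromatic ring. One bond forms, C3-C4, and none breaks as drawn. C1-C3 turns into a single bond. In the product, C3 carries hydrogen, methyl and sulfur, and the unpaired electron is drawn on C1, beside its pyridine ring.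

How far apart are the two carbons of the new bond at the transition state? The computation finds C3-C4 measuring 2.31 Å in the transition state, beside a C3-C4 distance of 1.53 Å at the product end of the path.

And what of the ring bond next to it? The three optimised structures show C1-C3 measuring 1.37 Å at the path's reactant end, C1-C3 measuring 1.39 Å at the transition state and C1-C3 measuring 1.51 Å at the product end.

That leaves the energies: how large is the barrier, and where does the step finish? For these, gas-phase free energy (298 K, 1 atm, low modes after Grimme) is meant, counted from the separated molecules. Behind both energies and geometries stands OrbMol v2 (a neural network potential). For the addition of the methyl radical to C3, the calculation arrives at a barrier that comes to 16.4 kcal/mol. The balance of the step is a reaction energy that comes to -21.3 kcal/mol between the separated, relaxed molecules of the two sides. One starting conformer underlies the barrier. The potential imitates ωB97M-V with def2-TZVPD. The energy of the separated reactants was raised by four tenths of a kcal/mol, to match DFT on related steps.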